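`C/[C:1](C1OCCO1)=[S+:5]\[O-:3].O=C[CH:4]=[CH2:8]`

The ring of reacting atoms at the transition state has five members, C1, S5, O3, C8 and C4, and the reaction that assembles them is drawn as `C/[C:1](C1OCCO1)=[S+:5]\[O-:3].O=C[CH:4]=[CH2:8]>>C[C@@:1]1(C2OCCO2)[S:5][O:3][CH2:8][C@H:4]1C=O`.

What does each partner bring to that ring? One reactant, `C/[C:1](=[S+:5]\[O-:3])C1OCCO1`, holds C1, S5 and O3 in a chain: C1 carries a double bond to S5, S5 bears a formal positive charge, and O3 bears a formal negative charge. C1 also carries a methyl group and a dioxolane ring, joined through its acetal carbon. The other reactant, `[CH2:8]=[CH:4]C=O`, brings C4 and C8, the two carbons of its carbon-carbon double bond: C4 bears the formyl group and C8 is the methylene end.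

Which bonds must change to turn these two into the product? Two new bonds form between the partners, C1-C4 and O3-C8. C1-S5 drops to a single bond, and C4-C8 drops to a single bond. The drawn product, `C[C@@]1(C2OCCO2)SOC[C@H]1C=O`, bears no formal charges.

What does that product hold at its two new carbon junctions? C1 now bears the methyl group, the dioxolane ring, S5 and C4, four different groups, and it is a stereocentre. C4 bears a hydrogen, the formyl group, C1 and C8, and it is the second stereocentre. The formyl group stays on C4, with its carbon-oxygen double bond drawn as in the reactant.

What shape does the transition state take? The calculation describes it as exo, with the formyl group s-trans to the reacting C4-C8 double bond.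

How high is the pass to this saddle point?

No structure was relaxed in a solvent: each number there rests on single points at the gas-phase geometries and is set against the gas phase; energies are electronic, at B3LYP-D3(BJ)/def2-SVP, the barrier counted from the complex of the two partners; 0.5 kcal/mol or less counts as about the same. For this step the calculation gives a barrier of 18.9 kcal/mol in the gas phase.

In the conductor-like model acetonitrile lowers the barrier by 0.1 kcal/mol and toluene lowers it by 0.1 kcal/mol: both count as about the same as in the gas phase. In SMD acetonitrile lowers the barrier by 0.8 kcal/mol and toluene lowers it by 0.4 kcal/mol: the second counts as about the same as in the gas phase. For acetonitrile SMD leaves the barrier 0.7 kcal/mol below the conductor-like model's, the larger of the two gaps between the models.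

By charge is meant the IAO charge. The labelled atoms are C1, S5 and O3 of the one reactant and C4 and C8 of the other; at them C1-C4 and O3-C8 form, C1-S5 and C4-C8 drop to single bonds, and S5-O3 is drawn single on both sides. At the transition state the labelled atoms bear 0.50 e less charge, signs aside, than at the reactant end of the path. Take 100 steps computed alike whose labelled atoms bear over 0.10 e less charge, signs aside, at the transition state: acetonitrile in the conductor-like model lowers the barrier in 31 of them, leaves it about the same in 35 and raises it in 34; this step is among the 35 with about the same barrier; in SMD acetonitrile lowers this step's barrier. A basis as small as def2-SVP describes oxidised sulfur poorly. With the geometries unchanged, a better level, ωB97M-V/def2-TZVP, gives this step a gas-phase barrier of 27.1 kcal/mol.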